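Which bonds have to be made and broken in the step `C[C:4](C)(C=[C:9]=[O:6])[CH:3]=O>>C[C:4]1(C)C=[C:9]1[O:6][CH:3]=O`, and what is its barrier? This step is classed by the bonds that change in it: a carbon-carbon bond forms, a carbon-oxygen bond forms, a carbon-carbon bond breaks and a carbon-oxygen double bond becomes a single bond; the other members are steps that start from one molecule, taken from two public data sets and computed anew, that share this pattern. The sorting looks at the changing bonds and at which of them share an atom, at nothing beyond in the molecule; the members hold up to 10 non-hydrogen atoms. C4-C9 and C3-O6 have to be made, C4-C3 has to be broken, and C9-O6 drops to a single bond. The reactant is a ketene: C9 is double-bonded both to O6 and to an unlabelled carbon that bears one hydrogen. That unlabelled carbon is attached to C4, a quaternary carbon with two methyl groups. The fourth substituent of C4 is a formyl group, whose carbon C3 bears one hydrogen and a doubly bonded oxygen without a label. At the saddle point the reacting atoms C3, C4, C9 and O6 form a ring of four atoms. The product is a cyclopropene carrying a formate ester: the new C4-C9 bond closes a three-membered carbon ring of C4, C9 and the unlabelled carbon, with a double bond between C9 and that carbon. C9 now bears O6 as a singly bonded oxygen, C3 now bears O6 in place of C4, and C4 now bears its two methyl groups and two ring bonds. Counted from the minimum at the reactant end of the path: electronic energies, gas phase, geometries from B3LYP-D3(BJ)/def2-SVP throughout. 78.6 kcal/mol at B3LYP/def2-SVP, 78.3 kcal/mol at B3LYP-D3(BJ)/def2-SVP: this step's barrier moves by -0.3 kcal/mol between the two. Among the 119 steps of its class computed alike the median move is -0.1 kcal/mol; between -1.0 kcal/mol and +0.4 kcal/mol lie eight of ten: this step lies inside that span. A small median move, -0.1 kcal/mol: the allowance is what to mind; take the barrier at B3LYP/def2-SVP of a next step computed alike and add the median of its class; the barrier at B3LYP-D3(BJ)/def2-SVP should lie within 0.9 kcal/mol of that: in the class itself that held for eight of ten or more of the steps. Taken as it is, this step's barrier at B3LYP/def2-SVP misses the one at B3LYP-D3(BJ)/def2-SVP by 0.3 kcal/mol; with the median added it reads 78.5 kcal/mol and misses by 0.2 kcal/mol: within the allowance. The 119 steps counted include this step.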